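A: Start with `N#C[C@@H:9]([CH3:6])[CH2:7][OH:4]`. C9 is the stereocentre; it carries the cyano group, the methyl carbon C6 and the hydroxymethyl carbon C7. O4 sits on C7 and bears H4. H6 is one of the hydrogens on C6.
B: And the products are `[CH2:6]=[CH:9]C#N`, `[CH2:7]=[O:4]` and `[H][H]`. Which bonds have to go?
A: C6-H6 breaks, O4-H4 breaks and C9-C7 breaks. H6-H4 forms, giving the hydrogen molecule. C6-C9 rises to a double bond in the nitrile fragment. C7-O4 rises to a double bond in the carbonyl fragment.
B: Count the reacting atoms for me.
A: H6, C6, C9, C7, O4, H4. At the saddle point they form a ring of six atoms.
B: Three bonds are lost and one molecule turns into three. How high is the climb, and what does the fragmentation cost between the two ends?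
A: The convention comes ahead of any value: the level is B3LYP-D3(BJ)/def2-SVP in the gas phase and the energies are given in electronic energy, unless something else is named; a barrier is counted from the minimum at the reactant end of the path. For the geometry's own level the calculation gives a barrier of 80.6 kcal/mol in electronic energy above the minimum at the reactant end of the path at B3LYP-D3(BJ)/def2-SVP in the gas phase. For the two ends it gives a reaction energy of 48.5 kcal/mol in electronic energy between the minima at the two ends of the path at B3LYP-D3(BJ)/def2-SVP in the gas phase.
B: Keep those geometries and change only the level. What does the same functional give once its dispersion term is taken out?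
A: The calculation gives a barrier of 82.0 kcal/mol in electronic energy above the minimum at the reactant end of the path at B3LYP/def2-SVP//B3LYP-D3(BJ)/def2-SVP in the gas phase. Against the starting value, going from B3LYP-D3(BJ)/def2-SVP to B3LYP/def2-SVP//B3LYP-D3(BJ)/def2-SVP, in electronic energy in the gas phase, raises the barrier, counted from the minimum at the reactant end of the path, by 1.4 kcal/mol. The ends are separated by a reaction energy of 46.8 kcal/mol in electronic energy between the minima at the two ends of the path at B3LYP/def2-SVP//B3LYP-D3(BJ)/def2-SVP in the gas phase.
B: Now another functional and another basis set.
A: The calculation gives a barrier of 90.5 kcal/mol in electronic energy above the minimum at the reactant end of the path at M06-2X/def2-TZVP//B3LYP-D3(BJ)/def2-SVP in the gas phase. As for the shift, going from B3LYP-D3(BJ)/def2-SVP to M06-2X/def2-TZVP//B3LYP-D3(BJ)/def2-SVP, in electronic energy in the gas phase, raises the barrier, counted from the minimum at the reactant end of the path, by 9.9 kcal/mol. Its value for the two ends is a reaction energy of 53.5 kcal/mol in electronic energy between the minima at the two ends of the path at M06-2X/def2-TZVP//B3LYP-D3(BJ)/def2-SVP in the gas phase.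
B: And the remaining functional, in that same basis set?
A: There the calculation gives a barrier of 90.8 kcal/mol in electronic energy above the minimum at the reactant end of the path at ωB97M-V/def2-TZVP//B3LYP-D3(BJ)/def2-SVP in the gas phase. As for the shift, going from B3LYP-D3(BJ)/def2-SVP to ωB97M-V/def2-TZVP//B3LYP-D3(BJ)/def2-SVP, in electronic energy in the gas phase, raises the barrier, counted from the minimum at the reactant end of the path, by 10.2 kcal/mol.
B: And its reaction energy?
A: The calculation gives a reaction energy of 52.6 kcal/mol in electronic energy between the minima at the two ends of the path at ωB97M-V/def2-TZVP//B3LYP-D3(BJ)/def2-SVP in the gas phase.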